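Each reacting atom in `C/[N:1]=[N+:7](\C)[N-:5]C1CCC1.FC(F)(F)[C:6]#[CH:8]>>C[N:1]1[N:7](C)[N:5](C2CCC2)[C:6](C(F)(F)F)=[CH:8]1` has its group to read off. N1 bears a methyl group, the central N7 bears a second methyl group and the formal positive charge, and N5 bears the formal negative charge and a cyclobutyl ring. On the alkyne, C6 bears the trifluoromethyl group and C8 bears a hydrogen. The step drawn here, read from left to right, is a 1,3-dipolar cycloaddition of an azimine to an alkyne. Two bonds form, N1-C8 and N5-C6, and N1-N7 drops to a single bond, so a five-membered ring of N1, N7, N5, C6 and C8 closes. C8-C6 is drawn triple on the left and double on the right.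

The forecaster reasoned that N5 should be a strongly nucleophilic terminus and that the trifluoromethyl group should make the alkyne a good acceptor. It reasoned that this frontier-orbital match should ease the approach. Against this, the forecaster argued that placing the two largest substituents next to each other would add to the barrier. It also expected attack at the more substituted alkyne carbon to add to the barrier. The forecaster expected the step to run downhill. It reasoned that two carbon-nitrogen sigma bonds would be gained for a weak nitrogen-nitrogen pi bond and an alkyne pi bond, and that the azimine would lose its charge separation.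

What follows is electronic energy at ωB97M-V/def2-TZVP on geometries from B3LYP-D3(BJ)/def2-SVP in the gas phase wherever nothing else is named, with each barrier counted from the separated molecules. The calculation gives an 11.4 kcal/mol barrier in electronic energy above the separated molecules at ωB97M-V/def2-TZVP//B3LYP-D3(BJ)/def2-SVP in the gas phase. As for the climb, the blind forecast of 10.0 kcal/mol for the barrier in electronic energy above the separated molecules at ωB97M-V/def2-TZVP//B3LYP-D3(BJ)/def2-SVP in the gas phase came out 1.4 kcal/mol too low, which counts as a hit.

The kinds of energy can now be taken in turn. With zero-point energy, the climb comes to a 12.4 kcal/mol barrier in electronic energy with zero-point energy above the separated molecules at ωB97M-V/def2-TZVP//B3LYP-D3(BJ)/def2-SVP in the gas phase. Going from electronic energy to electronic energy with zero-point energy at B3LYP-D3(BJ)/def2-SVP in the gas phase raises the barrier, counted from the separated molecules, by 1.1 kcal/mol. Enthalpy comes out as a 12.1 kcal/mol barrier in enthalpy above the separated molecules at ωB97M-V/def2-TZVP//B3LYP-D3(BJ)/def2-SVP in the gas phase. Going from electronic energy to enthalpy at B3LYP-D3(BJ)/def2-SVP in the gas phase moves the barrier, counted from the separated molecules, by 0.7 kcal/mol, which counts as about the same. Harmonic free energy brings a 24.4 kcal/mol barrier in free energy (harmonic, 1 atm) above the separated molecules at ωB97M-V/def2-TZVP//B3LYP-D3(BJ)/def2-SVP in the gas phase. Going from electronic energy to free energy (harmonic, 1 atm) at B3LYP-D3(BJ)/def2-SVP in the gas phase raises the barrier, counted from the separated molecules, by 13.0 kcal/mol. The Grimme treatment of low modes brings a 25.6 kcal/mol barrier in free energy (low modes after Grimme, 1 atm) above the separated molecules at ωB97M-V/def2-TZVP//B3LYP-D3(BJ)/def2-SVP in the gas phase. Going from electronic energy to free energy (low modes after Grimme, 1 atm) at B3LYP-D3(BJ)/def2-SVP in the gas phase raises the barrier, counted from the separated molecules, by 14.2 kcal/mol.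

The standard state of a dissolved species is the reference concentration at which its free energy is quoted. On that footing, the harmonic treatment brings a 22.5 kcal/mol barrier in free energy (harmonic, 1 M) above the separated molecules at ωB97M-V/def2-TZVP//B3LYP-D3(BJ)/def2-SVP in the gas phase. Going from electronic energy to free energy (harmonic, 1 M) at B3LYP-D3(BJ)/def2-SVP in the gas phase raises the barrier, counted from the separated molecules, by 11.1 kcal/mol. The Grimme treatment on that footing brings a 23.7 kcal/mol barrier in free energy (low modes after Grimme, 1 M) above the separated molecules at ωB97M-V/def2-TZVP//B3LYP-D3(BJ)/def2-SVP in the gas phase. Going from electronic energy to free energy (low modes after Grimme, 1 M) at B3LYP-D3(BJ)/def2-SVP in the gas phase raises the barrier, counted from the separated molecules, by 12.3 kcal/mol.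

The structures can also stay fixed while the method changes. On the geometries optimised at B3LYP-D3(BJ)/def2-SVP, the saddle point's and those of the minima on both sides, the barrier in electronic energy above the separated molecules in the gas phase comes to 6.6 kcal/mol at B3LYP-D3(BJ)/def2-SVP, 9.1 kcal/mol at M06-2X/6-311+G(d,p), 5.4 kcal/mol at PBE0-D3(BJ)/def2-SVP, 11.6 kcal/mol at ωB97X-D/6-311+G(d,p) and 11.4 kcal/mol at ωB97M-V/def2-TZVP. In electronic energy in the gas phase, the change from B3LYP-D3(BJ)/def2-SVP to M06-2X/6-311+G(d,p)//B3LYP-D3(BJ)/def2-SVP raises the barrier, counted from the separated molecules, by 2.5 kcal/mol. Next, in electronic energy in the gas phase, the change from B3LYP-D3(BJ)/def2-SVP to ωB97X-D/6-311+G(d,p)//B3LYP-D3(BJ)/def2-SVP raises the barrier, counted from the separated molecules, by 4.9 kcal/mol. Finally, in electronic energy in the gas phase, the change from B3LYP-D3(BJ)/def2-SVP to PBE0-D3(BJ)/def2-SVP//B3LYP-D3(BJ)/def2-SVP lowers the barrier, counted from the separated molecules, by 1.2 kcal/mol.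

The step ends with a -61.2 kcal/mol reaction energy in electronic energy between the separate, relaxed molecules of the two sides at ωB97M-V/def2-TZVP//B3LYP-D3(BJ)/def2-SVP in the gas phase. The blind forecast of -62.0 kcal/mol for the reaction energy in electronic energy between the separate, relaxed molecules of the two sides at ωB97M-V/def2-TZVP//B3LYP-D3(BJ)/def2-SVP in the gas phase came out 0.8 kcal/mol too low, which counts as a hit. The path has a -54.9 kcal/mol reaction energy in electronic energy between the minima at the two ends of the path at ωB97M-V/def2-TZVP//B3LYP-D3(BJ)/def2-SVP in the gas phase. Its ends also show a -53.7 kcal/mol reaction energy in electronic energy between the minima at the two ends of the path at B3LYP-D3(BJ)/def2-SVP in the gas phase.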